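In `COc1c[nH:3][c:7](=[O:2])cn1.[OH2:8]>>COc1c[n:3][c:7]([OH:2])cn1.[OH2:8]` two bonds have to break, H3-N3 and O8-H8, and two have to form, H3-O8 and O2-H8. C7-O2 drops to a single bond. H3 passes from N3 to O8, and H8 passes from O8 to O2, the oxygen on C7, which is a ring neighbour of N3. The water molecule comes out as water once more, now holding H3 in the place of H8. As drawn, from left to right, this step is a tautomerisation by a 1,3-proton shift over one relay molecule.

What number belongs to the saddle point of this step? Two questions stand open when its barrier is quoted. From which starting point is it counted, and what does the figure become when the same geometries are taken to other levels? A convention is needed before any value can be given: unless something else is named, an energy here is an electronic energy at ωB97M-V/def2-TZVP on geometries from B3LYP-D3(BJ)/ma-def2-SVP (with p functions on hydrogen) in a conductor-like polarizable continuum model of water, and a barrier is counted from the separated molecules; the geometries were optimised in that medium too. For this saddle point the calculation gives a barrier of 8.6 kcal/mol in electronic energy above the separated molecules at ωB97M-V/def2-TZVP//B3LYP-D3(BJ)/ma-def2-SVP (with p functions on hydrogen) in a conductor-like polarizable continuum model of water.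

The two partners also form a complex, and that minimum at the reactant end of the path is a starting point of its own. Counted from there, the same saddle point carries a barrier of 14.4 kcal/mol in electronic energy above the complex of the two partners at ωB97M-V/def2-TZVP//B3LYP-D3(BJ)/ma-def2-SVP (with p functions on hydrogen) in a conductor-like polarizable continuum model of water. The level on which the geometries were optimised has its own distance between the two zeros. Counted from the complex of the two partners the barrier in electronic energy at B3LYP-D3(BJ)/ma-def2-SVP (with p functions on hydrogen) in a conductor-like polarizable continuum model of water is 5.9 kcal/mol higher than counted from the separated molecules. One caution: in a basis of this size each partner borrows the other's basis functions once the two are close, which lowers the complex and the transition state by a few kcal/mol against the separated molecules (basis-set superposition).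

Now the second question. The structures stay untouched, and only the method that assigns them an energy changes. What does each method give for the climb from the separated molecules? With the saddle point and the minima on both sides kept as optimised at B3LYP-D3(BJ)/ma-def2-SVP (with p functions on hydrogen), the barrier in electronic energy above the separated molecules in a conductor-like polarizable continuum model of water comes to 7.9 kcal/mol at B3LYP-D3(BJ)/ma-def2-SVP (with p functions on hydrogen), 8.2 kcal/mol at B3LYP-D3(BJ)/def2-TZVP, 7.0 kcal/mol at M06-2X/def2-TZVP, 5.8 kcal/mol at PBE0-D3(BJ)/def2-TZVP and 8.6 kcal/mol at ωB97M-V/def2-TZVP.

Where does the step lead? It ends in `COc1cnc(O)cn1` and a water molecule. The path has a reaction energy in electronic energy between the minima at the two ends of the path at B3LYP-D3(BJ)/ma-def2-SVP (with p functions on hydrogen) in a conductor-like polarizable continuum model of water that comes to 0.8 kcal/mol. The calculation finds a reaction energy in electronic energy between the minima at the two ends of the path at ωB97M-V/def2-TZVP//B3LYP-D3(BJ)/ma-def2-SVP (with p functions on hydrogen) in a conductor-like polarizable continuum model of water that comes to -1.8 kcal/mol.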